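Start with the groups on the reacting atoms, as the drawing has them: `[CH:4]#[N+:6][CH2-:1].C[C:8]#[C:7]c1ccc(F)cc1>>C[C:8]1=[C:7](c2ccc(F)cc2)[CH2:1][N:6]=[CH:4]1`. As drawn, from left to right, this step is a 1,3-dipolar cycloaddition of a nitrile ylide to an alkyne. On the left stand two molecules. The ylide `[CH:4]#[N+:6][CH2-:1]` is a chain of three heavy atoms: C4 carries one hydrogen and a triple bond to N6, N6 carries the formal positive charge, and C1 is a methylene end with two hydrogens and the formal negative charge. The alkyne `C[C:8]#[C:7]c1ccc(F)cc1` has a different group at each end: C8 carries a methyl group, and C7 carries a phenyl ring with a fluorine para to the alkyne. On the right stands one neutral molecule, `C[C:8]1=[C:7](c2ccc(F)cc2)[CH2:1][N:6]=[CH:4]1`. It is a five-membered ring of four carbons and one nitrogen. Two bonds form: C4-C8 joins the hydrogen-bearing carbon of the ylide to the methyl-bearing carbon of the alkyne, and C1-C7 joins the methylene end to the aryl-bearing carbon of the alkyne. No bond breaks outright. The triple bond C8-C7 is a double bond in the product. The triple bond of the ylide is a double bond there too, and C1 is a ring methylene between C7 and N6.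

The geometries come from B3LYP-D3(BJ)/def2-SVP and stay the same at both levels; a reaction energy is the difference between the separate, relaxed molecules of the two sides; electronic energies in the gas phase are used throughout. At B3LYP-D3(BJ)/def2-SVP this step's reaction energy is -89.5 kcal/mol; at B3LYP-D3(BJ)/def2-TZVP it is -84.4 kcal/mol, a shift of +5.1 kcal/mol. In this class, with 296 steps counted, the shift has a median of +5.6 kcal/mol, eight of ten from +5.1 kcal/mol to +6.4 kcal/mol; this step, one of those counted, lies at the lower end of that span. On a further step of the class, the reaction energy at B3LYP-D3(BJ)/def2-TZVP is estimated as the one at B3LYP-D3(BJ)/def2-SVP plus 5.6 kcal/mol, usually to within 0.8 kcal/mol, that span's farthest reach from its median; it is the shift's spread that the margin measures: how near either level comes to the true value is another matter. Applied to this step, the rule turns -89.5 kcal/mol into -83.9 kcal/mol (plus 5.6 kcal/mol), against -84.4 kcal/mol at B3LYP-D3(BJ)/def2-TZVP, a gap of 0.5 kcal/mol, inside the margin.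

How often such an estimate holds was counted on some computed cases of the class; for further cases it may hold less often.

B3LYP-D3(BJ)/def2-TZVP puts this step's reaction energy too high: on the same geometries ωB97M-V/def2-TZVP gives -92.9 kcal/mol.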